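I look at the drawing before anything else: `N#C[C:8]1=[C:2](c2ccccc2)[O:4][C:9](=[O:5])[C:7]1=[O:3]>>N#C[C:8]([C:2](c1ccccc1)=[O:4])=[C:7]=[O:3].[C-:9]#[O+:5]`. The reactant has a five-membered ring. C9 carries O5 and stands between the ring oxygen O4 and C7. C7 carries O3. C8 carries the cyano group, and C2 carries the phenyl group.

The step drawn here, read from left to right, is a loss of carbon monoxide from a furan-2,3-dione to an alpha-oxoketene.

I commit to the bookkeeping. Two bonds break: O4-C9 and C9-C7. C9 leaves with O5 as carbon monoxide, and C9-O5 rises to a triple bond. O4-C2 rises to a double bond. C7-C8 rises to a double bond. C8-C2 drops to a single bond.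

How hard should this be? From the structures one would expect C9-C7 to be weak, since it joins two carbonyl carbons. The forecaster reasoned that repulsion between the neighbouring carbonyl oxygens should help the ring open. The forecaster thought that carbon monoxide would be a very stable molecule to lose. It expected the ketene left behind to gain from conjugation with the cyano and benzoyl groups. Even so, the forecaster reasoned that two bonds are lost and only pi bonds grow stronger, so the electronic energy should rise toward the saddle point. The forecaster expected the reaction itself to cost energy, because two strong bonds are traded for a ketene and carbon monoxide. It thought that the end of the repulsion would pay back part of that cost.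

Now I need a height, and I fix the frame first: here the level is ωB97M-V/def2-TZVP//B3LYP-D3(BJ)/def2-SVP in the gas phase, energies are told in electronic energy and a barrier is measured from the reactant at its lowest located minimum, save where something else is named. The calculation gives a 29.5 kcal/mol barrier in electronic energy above the reactant at its lowest located minimum at ωB97M-V/def2-TZVP//B3LYP-D3(BJ)/def2-SVP in the gas phase. The blind forecast of 33.0 kcal/mol for the barrier in electronic energy above the reactant at its lowest located minimum at ωB97M-V/def2-TZVP//B3LYP-D3(BJ)/def2-SVP in the gas phase was 3.5 kcal/mol too high.

That was the bare electronic energy, and I move one kind at a time. Next I write down a 26.4 kcal/mol barrier in electronic energy with zero-point energy above the reactant at its lowest located minimum at ωB97M-V/def2-TZVP//B3LYP-D3(BJ)/def2-SVP in the gas phase.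

The enthalpy of activation is the heat content of the saddle point minus that of the reactant, with vibrational and thermal energy counted in. For this step I note a 27.3 kcal/mol barrier in enthalpy above the reactant at its lowest located minimum at ωB97M-V/def2-TZVP//B3LYP-D3(BJ)/def2-SVP in the gas phase.

Free energy is my next stop, where I find a 25.1 kcal/mol barrier in free energy (harmonic, 1 atm) above the reactant at its lowest located minimum at ωB97M-V/def2-TZVP//B3LYP-D3(BJ)/def2-SVP in the gas phase. The low modes come next, and they give a 25.5 kcal/mol barrier in free energy (low modes after Grimme, 1 atm) above the reactant at its lowest located minimum at ωB97M-V/def2-TZVP//B3LYP-D3(BJ)/def2-SVP in the gas phase. The standard state is the last thing on my list, and there I reach a 25.5 kcal/mol barrier in free energy (low modes after Grimme, 1 M) above the reactant at its lowest located minimum at ωB97M-V/def2-TZVP//B3LYP-D3(BJ)/def2-SVP in the gas phase.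

I keep the geometries and change the level. On the geometries optimised at B3LYP-D3(BJ)/def2-SVP, the saddle point's and those of the minima on both sides, the barrier in electronic energy above the reactant at its lowest located minimum in the gas phase comes to 32.8 kcal/mol at B3LYP-D3(BJ)/def2-SVP, 30.8 kcal/mol at M06-2X/def2-TZVP, 31.3 kcal/mol at ωB97X-D/6-311+G(d,p) and 29.5 kcal/mol at ωB97M-V/def2-TZVP. I check two of these against the geometry's own level. Set against B3LYP-D3(BJ)/def2-SVP, M06-2X/def2-TZVP//B3LYP-D3(BJ)/def2-SVP lowers the barrier, counted from the reactant at its lowest located minimum, by 2.0 kcal/mol; both barriers are in electronic energy in the gas phase. Set against B3LYP-D3(BJ)/def2-SVP, ωB97X-D/6-311+G(d,p)//B3LYP-D3(BJ)/def2-SVP lowers the barrier, counted from the reactant at its lowest located minimum, by 1.5 kcal/mol; both barriers are in electronic energy in the gas phase.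

Where does the step lead? The path ends with a reaction energy that comes to 15.3 kcal/mol in electronic energy between the minima at the two ends of the path at ωB97M-V/def2-TZVP//B3LYP-D3(BJ)/def2-SVP in the gas phase. I also note a reaction energy that comes to 24.0 kcal/mol in electronic energy between the minima at the two ends of the path at B3LYP-D3(BJ)/def2-SVP in the gas phase. The two sides show a reaction energy that comes to 17.5 kcal/mol in electronic energy between the separate, relaxed molecules of the two sides at ωB97M-V/def2-TZVP//B3LYP-D3(BJ)/def2-SVP in the gas phase. The blind forecast of 10.0 kcal/mol for the reaction energy in electronic energy between the separate, relaxed molecules of the two sides at ωB97M-V/def2-TZVP//B3LYP-D3(BJ)/def2-SVP in the gas phase was 7.5 kcal/mol too low.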